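`c1c([C@H:4]([C:6]([N:2]2[CH2:3]CC[C@H:1]2C(=O)NC[C@H]2CC[C@@H](N)CC2)=[O:5])Cc2ccc(cc2)O)cccc1`

Start with the acyl group on N2, the nitrogen of the five-membered ring: C6 carries O5 and C4, and C4 carries a phenyl ring and a hydroxybenzyl group. Here is the full molecule, with a cyclohexane ring and its free amine at the end of the side chain: `c1c([C@H:4]([C:6]([N:2]2[CH2:3]CC[C@H:1]2C(=O)NC[C@H]2CC[C@@H](N)CC2)=[O:5])Cc2ccc(cc2)O)cccc1`. What happens here is a rotation around the carbon-nitrogen bond of a tertiary amide. C1 and C3 are the ring carbons bonded to N2, and C1 carries the carboxamide side chain. Geometries and energies were produced by a neural network potential, OrbMol v2.

The forecaster saw a note on the starting form, the drawing and the kind of step, and no number. It reasoned that N2 was locked in the ring, so the whole ring had to swing past the acyl group, and that breaking the overlap between the nitrogen lone pair and the carbonyl set the basic cost. Three things looked likely to pull that cost down: the heavily branched C4 pressed on the ring substituents at the start and twisting released some of that strain, the side-chain amide hydrogen could reach the nitrogen lone pair once N2 pyramidalised, and a nitrogen in a five-membered ring pyramidalised fairly readily. Against that, it weighed a possible hydrogen bond to O5 at the start, perhaps helped by the free amine, which the rotation would weaken. It settled on a barrier somewhat under that of an ordinary tertiary amide in the gas phase. At the saddle, it pictured C6-N2 losing its partial double-bond character around a pyramidal N2 and stretching to about a single-bond length.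

OrbMol v2 approximates ωB97M-V/def2-TZVPD. Now for the calculation itself. The measure is gas-phase electronic energy, from the starting form. The turn has a barrier of 13.8 kcal/mol. The barrier comes from a single initial conformer. End minus start comes to 0.0 kcal/mol, and the two count as level. For the barrier the guess stood at 16.0 kcal/mol, 2.2 kcal/mol too high.

Next, the ring. C1 and C3 trade places: C1 is on the side of O5 in the first minimum, C3 in the second minimum. The dihedral angle O5-C6-N2-C3 runs from about 175° in the first minimum to 74° in the transition structure and to about -5° in the second minimum. The dihedral angle O5-C6-N2-C1 goes from about 10° through -52° in the transition structure to about -160°. At the transition state C1 and C3 straddle the carbonyl plane and lean toward O5. The group joined through C6-C4 turns as well.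

Then the bonds and the ring nitrogen. C6-N2 is 1.36 Å in the first minimum, 1.44 Å in the transition structure and 1.36 Å in the second minimum. For the axis at the saddle point the guess came to 1.45 Å, 0.01 Å too long. The angle sum at N2 reads about 340° at the saddle, against 358° in the first minimum and 357° in the second minimum. At the transition state C6-O5 comes to 1.20 Å; it is 1.22 Å in the first minimum and 1.22 Å in the second minimum. C6-C4 passes from 1.52 Å in the first minimum to 1.51 Å in the transition state and to 1.52 Å in the second minimum. Keep the scope of these notes in view. Only one of the two paths over the top was calculated.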